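What is drawn comes first. The azide is `C=C[N:6]=[N+:3]=[N-:4]`. A vinyl group sits on N6, N3 stands in the middle of the chain, and N4 is the bare end. The alkyne is `C[C:5]#[C:2]c1ccccn1`. A methyl group sits on C5 and a pyridyl ring sits on C2. So the two ends of each molecule carry different groups, and I have two ways to join the molecules. Each way forms two bonds and closes a ring of five atoms, three nitrogens and two carbons.

I write out both. Path 1 is `C=C[N:6]=[N+:3]=[N-:4].C[C:5]#[C:2]c1ccccn1>>C=C[n:6]1[n:3][n:4][c:2](-c2ccccn2)[c:5]1C`. N6-C5 forms and N4-C2 forms. The methyl group ends up on the ring carbon beside N6, and the pyridyl ring ends up on the carbon beside N4. Path 2 is `C=C[N:6]=[N+:3]=[N-:4].C[C:5]#[C:2]c1ccccn1>>C=C[n:6]1[n:3][n:4][c:5](C)[c:2]1-c1ccccn1`. N6-C2 forms and N4-C5 forms. Now the pyridyl ring stands beside N6 with its vinyl group, and the methyl group stands beside N4.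

What would one pick from the drawings alone? The forecaster reasoned that the pyridyl ring would withdraw electrons and that the methyl group would be a weak donor. The empty orbital of the alkyne should then be polarized toward C5. The filled orbital of the azide should have its larger lobe on N6. The forecaster argued that these lobes would pair N6 with C5 and N4 with C2, the pairing of path 1. The forecaster thought that path 2 would force the pyridyl ring next to the vinyl group and that this placement would be costly. The forecaster judged that the methyl group would partly offset the electronic bias. The forecaster expected that path 1 would have the lower barrier, and it guessed the size of the gap.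

One convention comes in here: unless something else is named, an energy here is an electronic energy at ωB97M-V/def2-TZVP on geometries from B3LYP-D3(BJ)/def2-SVP in the gas phase and a barrier is counted from the separated molecules. Now the two barriers. The blind forecast that path 1 would have the lower barrier does not hold: the barrier in electronic energy above the separated molecules at ωB97M-V/def2-TZVP//B3LYP-D3(BJ)/def2-SVP in the gas phase on path 2, 20.3 kcal/mol, is lower than that on path 1, 21.5 kcal/mol. As for the size of the gap, the blind forecast of 2.0 kcal/mol for the gap by which path 1 would lie below the other, both barriers taken in electronic energy above the separated molecules at ωB97M-V/def2-TZVP//B3LYP-D3(BJ)/def2-SVP in the gas phase, came out 3.2 kcal/mol too large.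

I go back to the geometry of each path. The bond orders are of Wiberg's kind, in the IAO basis and the charges are IAO charges, at B3LYP-D3(BJ)/def2-SVP. At each transition state the reacting atoms form a ring of five atoms. I take path 1 and look at its two new contacts. The transition state there has lengths of 2.29 Å for N6-C5 and 2.20 Å for N4-C2 at the transition state of path 1. How far has each bond come? N4-C2 and N6-C5 are about equally far along at the transition state of path 1. I ask the same two things of path 2. Its transition state has lengths of 2.23 Å for N6-C2 and 2.16 Å for N4-C5 at the transition state of path 2. On progress, at the transition state of path 2, N4-C5 and N6-C2 are about equally far along. And where do these saddle points lie along the way? The transition state is early in both paths.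

I commit to the verdict now. Path 2 is favoured over path 1, of the paths computed. In numbers, the barrier in electronic energy above the separated molecules at ωB97M-V/def2-TZVP//B3LYP-D3(BJ)/def2-SVP in the gas phase of path 2 lies 1.2 kcal/mol below that of path 1.

What tells the two transition states apart? I start with the azide ends. The charge on N6 at the transition state of path 1, -0.19 e, is more negative than that at the transition state of path 2, -0.15 e. At the bare end, the charge on N4 at the transition state of path 1, -0.15 e, and that at the transition state of path 2, -0.16 e, are about the same. Then I check the alkyne carbons. On path 1 I read C5 with a charge of 0.04 e at the transition state of path 1 and C2 with a charge of -0.08 e. On path 2 I read C5 with a charge of -0.02 e at the transition state of path 2 and C2 with a charge of -0.04 e.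

I turn to the two products. The reaction energy in electronic energy between the separate, relaxed molecules of the two sides at ωB97M-V/def2-TZVP//B3LYP-D3(BJ)/def2-SVP in the gas phase on path 2, -71.7 kcal/mol, is higher than that on path 1, -75.6 kcal/mol.

How far does the gap hang on the level? The barrier in electronic energy above the separated molecules at B3LYP-D3(BJ)/def2-SVP in the gas phase on path 1, 15.1 kcal/mol, is higher than that on path 2, 13.2 kcal/mol.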